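The bonds that change come first, and they belong to this step: `O=c1n(-c2cc[c:4]([Br:6])cc2)c(=O)n2n1CCCCC2.[Cu:1]<-1([N:2]2C(=[O:3])CCC2)<-[NH:5](C)CC[NH]1C>>[Cu:1]<-1([N:2]2CCCC2=[O:3])([c:4]2ccc(cc2)-n2c(=O)n3n(CCCCC3)c2=O)(<-[NH](C)CC[NH:5]1C)[Br:6]`. In the drawing Cu1-C4 and Cu1-Br6 form, and C4-Br6 breaks. What happens here is the cleavage of an aryl-halogen bond at a neutral copper complex, an oxidative addition. Arrows in the drawing mark ligands that give both electrons of the bond. The neural network potential OrbMol v2 gave both energies and geometries.

Now read what sits on the metal. At the start Cu1 holds dimethylethylenediamine and a deprotonated pyrrolidinone. The diamine is a two-carbon chain with a methyl group on each nitrogen, and both nitrogens are bonded to Cu1; one of them carries H5. The pyrrolidinone is a five-membered ring of N2 and four carbons, and Cu1-N2 is its link to the metal. O3 is the carbonyl oxygen, on the ring carbon bonded to N2.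

The other partner is a benzene ring with Br6 on C4. The ring carbon opposite C4 carries a nitrogen of a five-membered ring. That nitrogen lies between two carbonyl carbons. The other two ring atoms are nitrogens bonded to each other, and they are shared with a seven-membered ring completed by five methylene carbons. After the step, Cu1 holds C4, Br6, N2 and both diamine nitrogens, and the benzene ring stays whole.

The drawing leaves some matters open. How do the partners stand at the start? The two molecules form one complex at the start. At the start the aryl halide lies beside the complex and is not bound to Cu1, so the barrier holds its whole approach. Which spin state applies? All three points were computed with paired spins, as a singlet. Do H5 and O3 meet along the way? Before the step the contact H5···O3 is 2.0 Å, at the transition state 1.7 Å, after the step 1.7 Å.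

Next comes the shape at the three points. How far do C4 and Br6 part? C4-Br6 moves from 1.89 Å through 2.32 Å in the transition structure to 2.82 Å. What of the new contacts on the metal? Cu1-C4 is 1.97 Å at the saddle point and 1.90 Å after the step, and at the transition state Cu1-Br6 is 2.33 Å, after the step 2.31 Å. Does Cu1 keep N2? At the transition state Cu1-N2 is 2.12 Å, after the step 2.17 Å. What happens to the angles at the metal? At the saddle point the angle C4-Cu1-Br6 is 64°, after the step 84°, while the angle N2-Cu1-C4 is 113° in the transition state and 103° after the step.

Last, what does the step cost? OrbMol v2 approximates ωB97M-V/def2-TZVPD, and a small network trained at this level on like steps corrected its electronic energies. Zero-point energy is left out of the electronic energies. The scale is gas-phase electronic energy, from the first minimum, if nothing else is said. The step has a 20.4 kcal/mol barrier in electronic energy. One conformer and arrangement of the partners was followed, and a lower one may exist. The end lies 17.1 kcal/mol above the start in electronic energy. The end faces 3.3 kcal/mol in electronic energy for the reverse step. Thermal terms were taken from the uncorrected potential. The step needs a free energy barrier of 19.1 kcal/mol at 298 K and one atmosphere (low modes after Grimme), and in free energy at 298 K the end lies at 16.2 kcal/mol against the start.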